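`COc1ccc([C:8]#[N+:6][O-:2])cc1.C1[CH:9]=[CH:1]1`

Start with C8 of `COc1ccc([C:8]#[N+:6][O-:2])cc1`. This carbon carries a benzene ring, and at the para position of that ring stands a methoxy group. C8 has no hydrogen on it. Its other neighbour is N6, joined to it by a triple bond as drawn. N6 holds a formal positive charge and is bonded to O2, which holds a formal negative charge and has no other neighbour. The reacting part of this molecule is therefore a chain of three atoms, C8, N6 and O2, with the benzene ring on its carbon end and nothing on its oxygen end.

The partner, `[CH:1]1=[CH:9]C1`, is a ring of three carbons. C1 and C9 are joined by its double bond, and each of them carries one hydrogen. The third ring atom is a methylene carbon bonded to both. Neither C1 nor C9 bears a substituent, and the methylene carbon is the one neighbour they have outside their double bond.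

The whole change is `COc1ccc([C:8]#[N+:6][O-:2])cc1.C1[CH:9]=[CH:1]1>>COc1ccc([C:8]2=[N:6][O:2][C@H:1]3C[C@@H:9]23)cc1`. The bonds C8-C9 and O2-C1 form, C8-N6 drops to a double bond, and C9-C1 drops to a single bond. Nothing in the drawing breaks apart, and the two molecules end up as one.

The product is `COc1ccc([C:8]2=[N:6][O:2][C@H:1]3C[C@@H:9]23)cc1`, and it holds two rings that share one edge. The five-membered ring runs C8, N6, O2, C1, C9 and back to C8. The three-membered ring is the old one, made of C1, C9 and the methylene carbon, and the shared edge is the bond between C1 and C9. The benzene ring stays on C8, now a member of the five-membered ring, with the methoxy group still para to it. C1 bears O2 and C9 bears C8. Each of these two carbons keeps its hydrogen and is drawn as a stereocentre. N6 and O2 carry no formal charge in the product.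

As drawn, this reaction is a 1,3-dipolar cycloaddition of a nitrile oxide to an alkene; a card of that class is counted over 54 such reactions that we have computed ourselves, each with a path that joins its two ends; all of them pair a nitrile oxide with a cyclopropene. Energies are electronic energies at ωB97M-V/def2-TZVP//B3LYP-D3(BJ)/def2-SVP in the gas phase; a barrier counts from the separated molecules. From 8.6 kcal/mol to 12.7 kcal/mol run the middle eight tenths of the card's barriers; the median of all is 9.7 kcal/mol. With each member left out in turn, the median of the others misses its barrier by 1.4 kcal/mol on the mean and comes within two kcal/mol for 70% of them. For this reaction the estimate, the median of the other members, is 9.7 kcal/mol. Computed for this reaction itself, the barrier is 9.6 kcal/mol. Among the card's barriers this one lies inside the span that holds eight of ten. The estimate is 0.1 kcal/mol too high; this miss is smaller than the card's mean error, 1.4 kcal/mol. At the saddle point, C8-C9: between 2.26 Å and 2.31 Å in eight of ten of the card's reactions, 2.28 Å by the card's estimate, 2.27 Å in the calculation; O2-C1: between 2.35 Å and 2.52 Å in eight of ten of the card's reactions, 2.43 Å by the card's estimate, 2.41 Å in the calculation. By how far its bonds have changed, this is an early transition state.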